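Let us put the first structure on the board: `CN(C)c1ccc([C:3]#[C:8][CH2:6][O:4][S:1]C)cc1`. A methyl group sits on S1, S1 is joined to O4, O4 to the methylene carbon C6, and C6 to the alkyne carbon C8. The triple bond runs from C8 to C3, and C3 carries the group we vary, here 4-(dimethylamino)phenyl. We write the whole step as `CN(C)c1ccc([C:3]#[C:8][CH2:6][O:4][S:1]C)cc1>>CN(C)c1ccc([C:3]([S@:1](C)=[O:4])=[C:8]=[CH2:6])cc1`.

C3-S1 forms and C6-O4 breaks, and the reacting atoms make a ring of five atoms at the transition state. C8-C6 rises to a double bond, O4-S1 rises to a double bond, and C3-C8 drops to a double bond. All seven members make these same changes.

The seven members differ only in the group on C3. That carbon is the one that takes up sulfur. Six of the groups are aryl rings bound directly to C3. Four of these carry one group at the ring position opposite C3: 4-(dimethylamino)phenyl, 4-(trifluoromethyl)phenyl, 4-(methoxycarbonyl)phenyl and 4-acetylphenyl. The 2-chlorophenyl ring has its chlorine on the ring carbon next to the one bound to C3, as in `C[S:1][O:4][CH2:6][C:8]#[C:3]c1ccccc1Cl`. The pentafluorophenyl ring has fluorine on all five free positions, as in `C[S:1][O:4][CH2:6][C:8]#[C:3]c1c(F)c(F)c(F)c(F)c1F`. The seventh group, cyanomethyl, puts a methylene carbon between C3 and the cyano group: `CSOCC#CCC#N`.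

From the structures alone the forecaster reasoned that sulfur would attack C3 as a nucleophile. It reasoned that the barrier would answer to how well the group on C3 could accept the arriving electron density. The forecaster reasoned that the pentafluorophenyl member would have the lowest barrier and that the 4-(trifluoromethyl)phenyl member would come next. It judged that the 4-acetylphenyl member would sit just below the 4-(methoxycarbonyl)phenyl member. The forecaster expected that the 2-chlorophenyl member would stand above these and that the cyanomethyl member would stand slightly above it. It expected that the dimethylamino donor would disfavour the attack and that the 4-(dimethylamino)phenyl member would have the highest barrier.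

We turn to the calculation: what follows is electronic energy at ωB97M-V/def2-TZVP on geometries from B3LYP-D3(BJ)/def2-SVP in the gas phase wherever nothing else is named, with each barrier counted from the minimum at the reactant end of the path. The blind forecast that the barriers would rise in the order the pentafluorophenyl member, the 4-(trifluoromethyl)phenyl member, the 4-acetylphenyl member, the 4-(methoxycarbonyl)phenyl member, the 2-chlorophenyl member, the cyanomethyl member and the 4-(dimethylamino)phenyl member does not hold: in rising order of the barrier in electronic energy above the minimum at the reactant end of the path at ωB97M-V/def2-TZVP//B3LYP-D3(BJ)/def2-SVP in the gas phase: the cyanomethyl member, 18.5 kcal/mol; the 4-acetylphenyl member, 21.6 kcal/mol, and the 4-(trifluoromethyl)phenyl member, 21.7 kcal/mol, and the 4-(methoxycarbonyl)phenyl member, 22.1 kcal/mol, about the same; the pentafluorophenyl member, 23.7 kcal/mol, and the 2-chlorophenyl member, 23.8 kcal/mol, and the 4-(dimethylamino)phenyl member, 23.8 kcal/mol, about the same. The spread comes to a range of 5.3 kcal/mol between the lowest and the highest value of the barrier in electronic energy above the minimum at the reactant end of the path at ωB97M-V/def2-TZVP//B3LYP-D3(BJ)/def2-SVP in the gas phase in the series.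

Now the reaction energies. In rising order of the reaction energy in electronic energy between the minima at the two ends of the path at ωB97M-V/def2-TZVP//B3LYP-D3(BJ)/def2-SVP in the gas phase: the cyanomethyl member, -4.1 kcal/mol; the 4-(trifluoromethyl)phenyl member, -1.9 kcal/mol, and the 4-acetylphenyl member, -1.9 kcal/mol, and the 4-(methoxycarbonyl)phenyl member, -1.8 kcal/mol, and the 2-chlorophenyl member, -1.3 kcal/mol, and the 4-(dimethylamino)phenyl member, -0.9 kcal/mol, about the same; the pentafluorophenyl member, 0.2 kcal/mol. Does the reaction energy go along with the barrier here?

Among the seven members, in every pair that differs in both, the lower barrier in electronic energy above the minimum at the reactant end of the path at ωB97M-V/def2-TZVP//B3LYP-D3(BJ)/def2-SVP in the gas phase goes with the lower reaction energy between the minima at the two ends of the path; in six further pairs the barrier differs though the reaction energy does not.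

For the bonds at the saddle point, bond orders are Wiberg bond orders in the IAO basis and charges are IAO charges, at B3LYP-D3(BJ)/def2-SVP. All seven have one thing in common: the transition state is central in all seven members. We take the new bond to sulfur member by member: C3-S1 has covered 62% of the way to its product bond order at the transition state of the cyanomethyl member; C3-S1 has covered 54% of the way to its product bond order at the transition state of the 4-(trifluoromethyl)phenyl member; C3-S1 has covered 54% of the way to its product bond order at the transition state of the 4-acetylphenyl member. Among the other aryl groups, C3-S1 has covered 53% of the way to its product bond order at the transition state of the pentafluorophenyl member, and C3-S1 has covered 52% of the way to its product bond order at the transition state of the 4-(methoxycarbonyl)phenyl member. Two members remain: C3-S1 has covered 47% of the way to its product bond order at the transition state of the 4-(dimethylamino)phenyl member, and C3-S1 has covered 44% of the way to its product bond order at the transition state of the 2-chlorophenyl member. Does the share of C3-S1 go along with the barrier?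

Among the seven members, in every pair that differs in both, the lower barrier in electronic energy above the minimum at the reactant end of the path at ωB97M-V/def2-TZVP//B3LYP-D3(BJ)/def2-SVP in the gas phase goes with the larger share of its change in bond order that C3-S1 has made at the transition state; in four further pairs the barrier differs though that share does not.

The bond that breaks comes next. In rising order of the share of its change in bond order that C6-O4 has made at the transition state: the cyanomethyl member, 47%, and the 4-(trifluoromethyl)phenyl member, 49%, and the 4-acetylphenyl member, 49%, and the 4-(methoxycarbonyl)phenyl member, 50%, and the pentafluorophenyl member, 50%, about the same; the 4-(dimethylamino)phenyl member, 56%, and the 2-chlorophenyl member, 61%, about the same. C3-S1 and C6-O4 are about equally far along at the transition state of the pentafluorophenyl member, and at the transition state of the 4-(methoxycarbonyl)phenyl member, C3-S1 and C6-O4 are about equally far along. Does the share of C6-O4 go along with the barrier?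

Among the seven members, in every pair that differs in both, the lower barrier in electronic energy above the minimum at the reactant end of the path at ωB97M-V/def2-TZVP//B3LYP-D3(BJ)/def2-SVP in the gas phase goes with the smaller share of its change in bond order that C6-O4 has made at the transition state; in seven further pairs the barrier differs though that share does not.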